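Notes to self, reading off the drawing: `CCC[C@H]1C(C(=O)N(C[CH:8]=[CH2:2])c2c(Cl)ccc(OC)[c:9]2)=C(C)NC2=C1C(=O)CCC2>>CCC[C@H]1C(C(=O)N2C[CH:8][CH2:2][c:9]3c(OC)ccc(Cl)c32)=C(C)NC2=C1C(=O)CCC2`. C9 is the radical carbon of the aryl ring. Its ring neighbours are the carbon bearing the amide nitrogen and the carbon bearing the methoxy group. The chlorine sits on the other ring neighbour of the nitrogen-bearing carbon. C2 is the methylene end of the allyl group on that nitrogen, and C8 is the alkene carbon next to it. One bond forms, C2-C9, and C2-C8 drops to a single bond. The product carries its radical on C8, a ring atom.

As drawn, the step is a six-membered ring closure by an aryl radical on an allyl group.

The forecaster reasoned that the aryl radical would be very reactive. It reasoned that the new carbon-carbon bond would be much stronger than the pi bond lost. The forecaster expected a strongly exothermic step with an early transition state, so the forming bond should remain long. The forecaster thought the short chain through nitrogen would add a penalty. It argued that closure would need a twist about the aryl-nitrogen bond and some loss of the amide's geometry. That cost should add to the barrier of a plain addition to a terminal alkene carbon.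

Now the transition state. The computed structure shows a C2-C9 distance of 2.36 Å in the transition state and a C2-C8 distance of 1.34 Å at the transition state. For comparison, the calculation gives C2-C8 of length 1.32 Å at the path's start, a C2-C8 distance of 1.49 Å at the product end of the path and a C2-C9 distance of 1.51 Å at the product end. The blind forecast of 2.30 Å for C2-C9 at the saddle turned out 0.06 Å too short.

On to the energies. The neural network potential OrbMol v2 produced both energies and geometries. For what follows, barriers count from the reactant-side minimum, in gas-phase electronic energy. The closure has a barrier of 3.2 kcal/mol. The blind guess of 8.0 kcal/mol for the barrier came out 4.8 kcal/mol too high. The step ends with a -41.9 kcal/mol reaction energy from one end of the path to the other. The path was traced from a single starting conformer. The potential was built to copy ωB97M-V with def2-TZVPD.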